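`[BH3-:3][NH3+:5].C[C:1](c1ccoc1)=[O:6]`

H5-O6 has to form. H3-C1 has to form. H5-N5 has to break. B3-H3 has to break. C1-O6 drops to a single bond. That is my list of changes, and I keep it in front of me.

Now I place the atoms. One partner is `[BH3-][NH3+]`, and with its labels it is `[BH3-:3][NH3+:5]`. B3 is boron and N5 is nitrogen, and the two are bonded. H5 is bonded to N5. H3 is bonded to B3. N5 carries the formal positive charge and B3 the formal negative charge. The other partner is `CC(=O)c1ccoc1`, and with its labels it is `C[C:1](c1ccoc1)=[O:6]`. C1 is the carbonyl carbon and O6 is its oxygen. C1 also carries a methyl group and is bonded to a ring. That ring has five atoms, one of them oxygen.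

I trace the two hydrogens. H5 goes from N5 to O6. H3 goes from B3 to C1. B3 and N5 are bonded, so the two hydrogens start on neighbouring atoms. C1 and O6 are bonded too, so they arrive on neighbouring atoms. The products as drawn are `[BH2:3][NH2:5]` and `C[C@@H:1]([OH:6])c1ccoc1`. In `C[C@@H:1]([OH:6])c1ccoc1`, C1 carries the former H3 and O6 carries the former H5. In `[BH2:3][NH2:5]`, B3 and N5 are still bonded, and the drawing has no formal charges.

The step drawn here, read from left to right, is a transfer of two hydrogens from an amine borane to a carbonyl group.

Three things are open. Where on the path does the transition state lie? How high does it stand? Do the bonds change together or one after the other?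

To follow the path I need my terms, and I fix them now. Unless something else is named, an energy here is an electronic energy at B3LYP-D3(BJ)/def2-SVP in the gas phase, and a barrier is counted from the complex of the two partners. Bond orders are Wiberg bond orders in the IAO basis and charges are IAO charges.

Four of the bonds on my list involve H5 or H3, so I watch those four. I take a point near the start of the stretch and look at where the two hydrogens stand. 2% into the stretch of the path in which the bonds change, the electronic energy at B3LYP-D3(BJ)/def2-SVP in the gas phase stands at 8.8 kcal/mol above the complex of the two partners; H5-O6 is 1.63 Å long (bond order 0.12), H3-C1 is 2.02 Å long (0.06), H5-N5 is 1.04 Å long (0.78), B3-H3 is 1.22 Å long (0.90).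

Next target: the transition state. I want its place on the path. The transition state comes at 36% of the stretch of the path in which the bonds change. Judged by how far the bond changes have come, the transition state is central.

Now its height. The climb comes out as a barrier in electronic energy above the complex of the two partners at B3LYP-D3(BJ)/def2-SVP in the gas phase that comes to 16.9 kcal/mol. Beside it stands a barrier in electronic energy above the complex of the two partners at ωB97M-V/def2-TZVP//B3LYP-D3(BJ)/def2-SVP in the gas phase that comes to 19.2 kcal/mol.

I turn to the order of the changes, and I take the bonds pair by pair at the saddle point. At the transition state, H5-O6 and H5-N5 are about equally far along, and B3-H3 and H3-C1 are about equally far along at the transition state.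

Then I check each bond's midpoint along the stretch. H5-O6 is half changed at 40% of the stretch of the path in which the bonds change, and H5-N5 is half changed at 40% of that stretch. H3-C1 is half changed at 39% of that stretch, and B3-H3 is half changed at 38% of that stretch. The path runs in one stage.

I move on past the top and look at the same four bonds again, with H5 and H3 in view. 49% into the stretch of the path in which the bonds change, the electronic energy at B3LYP-D3(BJ)/def2-SVP in the gas phase stands at 8.2 kcal/mol above the complex of the two partners; H5-O6 is 1.01 Å long (bond order 0.66), H3-C1 is 1.17 Å long (0.70), H5-N5 is 1.50 Å long (0.22), B3-H3 is 1.55 Å long (0.23). The point at 49% of that stretch is not the path's end: its energy stands 17.0 kcal/mol above the minimum at the product end of the path. The calculation finds a -8.8 kcal/mol reaction energy in electronic energy between the minima at the two ends of the path at B3LYP-D3(BJ)/def2-SVP in the gas phase.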